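`COC/[N:2]=[C:5](\C)[O:9][C:1](C)=O`

What does replacing the methoxymethyl group on N2 of `COC/[N:2]=[C:5](\C)[O:9][C:1](C)=O` by the 4-acetylphenyl group of `C[C:1](=O)[O:9]/[C:5](C)=[N:2]/c1ccc(C(C)=O)cc1` do to the migration of an acetyl group from O9 to N2?

As drawn, N2 carries the varied group and stands double-bonded to C5, which also bears a methyl group and O9. O9 carries the acetyl group, with C1 as its carbonyl carbon. In the step, N2-C1 forms and O9-C1 breaks, while C5-O9 rises to a double bond and C5-N2 drops to a single bond. The varied group sits directly on N2, an atom that gains a bond. In the methoxymethyl member the atom attached to N2 is a saturated carbon bearing the methoxy oxygen; in the 4-acetylphenyl member it is a ring carbon, with the acetyl group para to it.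

The forecaster reasoned that N2 would attack C1 and that the group on N2 would tune the availability of its lone pair. It reasoned that the ring with its para acetyl group would pull density from N2 and weaken it as a nucleophile. Conjugation with the ring should also stabilize the reactant, and that stabilization should be partly lost at the transition state. The methoxymethyl group was thought to leave the lone pair localized and available. The forecaster concluded that the methoxymethyl member would have the lower barrier by a moderate margin.

Barriers are counted from the reactant at its lowest located minimum; unless something else is named they are given in electronic energy, in the gas phase, at ωB97M-V/def2-TZVP//B3LYP-D3(BJ)/def2-SVP. On the order of the two members, the blind forecast that the methoxymethyl member would have the lower barrier holds: the barrier in electronic energy above the reactant at its lowest located minimum at ωB97M-V/def2-TZVP//B3LYP-D3(BJ)/def2-SVP in the gas phase for the 4-acetylphenyl member, 20.7 kcal/mol, is higher than that for the methoxymethyl member, 18.2 kcal/mol. The blind forecast of 3.0 kcal/mol for the gap by which the methoxymethyl member would lie below the other, both barriers taken in electronic energy above the reactant at its lowest located minimum at ωB97M-V/def2-TZVP//B3LYP-D3(BJ)/def2-SVP in the gas phase, came out 0.5 kcal/mol too large, which counts as a hit. In the calculation, the barrier in electronic energy above the reactant at its lowest located minimum at ωB97M-V/def2-TZVP//B3LYP-D3(BJ)/def2-SVP in the gas phase of the 4-acetylphenyl member lies 2.5 kcal/mol above that of the methoxymethyl member.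

Each transition state comes next, taken bond by bond. Bond orders are Wiberg bond orders in the IAO basis and charges are IAO charges, at B3LYP-D3(BJ)/def2-SVP. The varied group stands on N2. The place to begin is N2-C1, the bond that forms at that atom. At the forming bond and at both ends of the breaking one, the two members are about the same in the share of its change in bond order that N2-C1 has made, the charge on O9 and the charge on C1, all at the transition state. The breaking bond O9-C1 separates the pair: the share of its change in bond order that O9-C1 has made at the transition state of the methoxymethyl member, 45%, is smaller than that at the transition state of the 4-acetylphenyl member, 52%. On N2 itself, the charge on N2 at the transition state of the methoxymethyl member, -0.34 e, is more negative than that at the transition state of the 4-acetylphenyl member, -0.28 e.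

As for the position on the path, the transition state is central in both members. Where the step ends is the remaining question, and there the reaction energy in electronic energy between the separate, relaxed molecules of the two sides at ωB97M-V/def2-TZVP//B3LYP-D3(BJ)/def2-SVP in the gas phase for the 4-acetylphenyl member, -10.9 kcal/mol, is higher than that for the methoxymethyl member, -17.6 kcal/mol. At the level used for the geometries, the barrier in electronic energy above the reactant at its lowest located minimum at B3LYP-D3(BJ)/def2-SVP in the gas phase for the 4-acetylphenyl member, 17.8 kcal/mol, is higher than that for the methoxymethyl member, 16.4 kcal/mol.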